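`C[C:6](=O)[C@@H:10](C)[C:2]#[N:8]>>C[C:6](=O)[N:8]=[C:2]=[CH:10]C` is the first reaction; `C[N:9]=[C:11]=O.C=[CH:3][O:1]C>>C=[CH:3][N:9](C)[C:11](=O)[O:1]C` is the second reaction.

When an acetyl group moves from carbon to nitrogen within one cyano ketone, and when methyl isocyanate inserts into a carbon-oxygen bond of methyl vinyl ether, which of the two has the higher barrier, and does that order stay the same from electronic energy through to free energy?

The reactant of the first reaction is one small open-chain molecule. Its central carbon, C10, carries four different things: a hydrogen, a methyl group, a cyano group and an acetyl group. The drawing gives C10 a defined configuration: it is a stereocentre. The carbonyl carbon of the acetyl group is C6. The carbon and the nitrogen of the cyano group are C2 and N8, joined by a triple bond.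

The product of the first reaction is again one molecule, a ketenimine. Here C10 keeps its hydrogen and its methyl group and has C2 as its third neighbour. The atoms C10, C2 and N8 now make a chain joined by two double bonds, and N8 carries the acetyl group. The stereocentre of the reactant is gone, and the cyano group with it.

Four bonds change in the first reaction, and the drawings name them. N8-C6 forms. C10-C6 breaks. C10-C2 rises to a double bond. C2-N8 drops to a double bond. One bond forms and one breaks, then, and the other two change their order. The acetyl group stays whole on its way: C6 keeps its methyl group and its oxygen. At the transition state the reacting atoms form a ring of four atoms, namely C6, C10, C2 and N8.

The second reaction starts from two molecules. In methyl isocyanate a methyl group sits on N9, N9 is double-bonded to C11, and C11 has a double bond to an oxygen atom. In methyl vinyl ether the inner carbon of the vinyl group is C3, C3 is bonded to O1, and O1 bears a methyl group.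

The product of the second reaction is one molecule, a carbamate. Its nitrogen N9 has three neighbours: the methyl group it came with, the vinyl group through C3, and C11. Its carbonyl carbon C11 carries the oxygen O1, and O1 still bears its methyl group. The carbon-carbon double bond of the vinyl group is drawn on both sides, and so is the double bond from C11 to its oxygen.

Here too the drawings name four changes. C3-N9 forms. O1-C11 forms. C3-O1 breaks. N9-C11 drops to a single bond. Two bonds form and one breaks, then. The vinyl group has passed from oxygen to nitrogen, and the methoxy group has passed onto the carbon of the former isocyanate. At the transition state the reacting atoms form a ring of four atoms, namely C3, N9, C11 and O1.

Read side by side, the two drawings share a shape. Each reaction passes through a ring of four atoms, each moves a group from one atom to another, and in each a multiple bond to nitrogen gives up one bond: a triple bond becomes a double bond in the first reaction, a double bond becomes a single bond in the second reaction. Each ends as one molecule with a carbonyl group. They part in other ways. The first reaction trades a carbon-carbon bond for a carbon-nitrogen bond, and the second reaction trades a carbon-oxygen bond for a new carbon-nitrogen bond and a new carbon-oxygen bond. The first reaction starts from a stereocentre and ends with none, and the second reaction has none at either end.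

Counting what enters each drawing and which atoms take part, two molecules go into the second reaction, one into the first reaction; in neither is a hydrogen among the atoms whose bonds form or break.

The level is ωB97M-V/def2-TZVP on geometries from B3LYP-D3(BJ)/def2-SVP in the gas phase throughout; the first reaction's barriers are counted from the minimum at the reactant end of the path, the second's from the separated molecules. Temperature 298.15 K; zero-point and thermal terms from a frequency calculation at B3LYP-D3(BJ)/def2-SVP.

The first reaction's barrier in kcal/mol: electronic energy 65.6; with zero-point energy 63.6; enthalpy 63.5; free energy (harmonic, 1 atm) 64.3; free energy (low modes after Grimme, 1 M) 63.9.

The barrier of the second reaction, kind by kind, in kcal/mol: 52.7 (electronic energy), 52.7 (with zero-point energy), 52.1 (enthalpy), 65.2 (free energy, harmonic, 1 atm), 63.2 (free energy, low modes after Grimme, 1 M).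

Moving the standard state from 1 atm to 1 M lowers the free-energy barrier by 1.9 kcal/mol at 298.15 K (RT ln 24.46) where two molecules become one saddle point, as in the second reaction, and leaves it as it is where one species goes in, as in the first reaction. What is left of the last step once the standard state is set aside, about -0.3 in the first reaction and about -0.1 kcal/mol in the second, is the low modes' treatment after Grimme.

For the acetyl shift in the cyano ketone against the insertion of methyl isocyanate into methyl vinyl ether, in electronic energy the first reaction's barrier is the higher by 12.9 kcal/mol; in free energy (low modes after Grimme, 1 M) the two lie within 1.0 kcal/mol of each other: the gap has closed to within that mark.

The first reaction moves an acetyl group within one molecule, and the second reaction joins two molecules into one. Zero-point energy gives -2.0, the step to enthalpy +0.5, the step to free energy -12.3 and the last step +1.6 kcal/mol to the first reaction's barrier less the second's: in sum -12.2 kcal/mol, from +12.9 kcal/mol in electronic energy to +0.7 kcal/mol in free energy (low modes after Grimme, 1 M); a plus raises the first reaction's barrier against the second's. No other step moves the gap as far as the step to free energy does; the parts of the step to free energy and of the last step have opposite signs.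

For the acetyl shift, one molecule from start to saddle point, and for the insertion, two molecules that meet, going from enthalpy to free energy (harmonic, 1 atm) moves the second reaction's barrier by +13.1 and the first reaction's by +0.8 kcal/mol: the second reaction's step is the higher by 12.3 kcal/mol.

One molecule goes in and one structure stands at the saddle point of the acetyl shift, where N8-C6 forms and C10-C6 breaks. The first reaction's step from enthalpy to free energy (harmonic, 1 atm), +0.8 kcal/mol, by its parts: 0.0 from translation, +0.1 from rotation, +0.7 kcal/mol from vibrations.

Two molecules become one structure at the saddle point of the insertion, where C3-N9 and O1-C11 form. Of the second reaction's step of +13.1 kcal/mol from enthalpy to free energy (harmonic, 1 atm), translation gives +10.7, rotation +5.5, the vibrations -3.1 kcal/mol.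

Set next to each other, the acetyl shift and the insertion give this account: of the two steps from enthalpy to free energy, the motion of whole molecules (translation and rotation) gives +16.2 in the second reaction and +0.1 kcal/mol in the first reaction: in the second reaction the vibrations give back a part of what the lost motion costs.

With the cyano ketone on one side and the isocyanate and the vinyl ether on the other, as in 100 of 100 pairs of this kind, the reaction from two molecules has the higher step from enthalpy to free energy.

Where two molecules must meet, the saddle point has less freedom of motion than the separate molecules; the entropy lost, times the temperature, adds to the free-energy barrier.

Each reaction passes through a ring of four atoms, and for the pair zero-point energy shifts the first reaction's barrier by -2.0 and the second reaction's by 0.0 kcal/mol; 2.0 kcal/mol lies between the two steps, and the lower one is the first reaction's.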